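`C[C:1](/[CH:7]=[N:2]/c1ccc(C(F)(F)F)cc1)=[N+:9]=[N-:3]`

Start with what hangs on the atoms that matter. C1 carries a methyl group and the diazo unit, with N9 attached to C1 and N3 at the outer end of that unit. C1 is also bonded to C7, a carbon with one hydrogen on it. C7 is double-bonded to N2, and N2 carries a benzene ring with a trifluoromethyl group para to the nitrogen. Drawn with its labels, the reaction is `C[C:1](/[CH:7]=[N:2]/c1ccc(C(F)(F)F)cc1)=[N+:9]=[N-:3]>>C[c:1]1[cH:7][n:2](-c2ccc(C(F)(F)F)cc2)[n:3][n:9]1`. As drawn, from left to right, this step is a ring closure of an alpha-diazoimine to a 1,2,3-triazole.

The starting material, `C[C:1](/[CH:7]=[N:2]/c1ccc(C(F)(F)F)cc1)=[N+:9]=[N-:3]`, is an open chain with the benzene ring as its one ring. As drawn, N9 bears a formal plus charge and N3 a formal minus charge, and the molecule is neutral overall. Follow the chain from one reacting end to the other and you pass N3, N9, C1, C7 and N2, which makes five atoms. N2 and N3 are the two ends of that chain, and they have no bond between them in the starting material. The new bond is N2-N3, and it closes the chain into a ring. No bond breaks outright. N2-C7 and C1-N9 drop to single bonds, and C7-C1 rises to a double bond.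

The product, `C[c:1]1[cH:7][n:2](-c2ccc(C(F)(F)F)cc2)[n:3][n:9]1`, has a new five-membered ring, made of three nitrogens in a row and two carbons. N2 now bears the substituted benzene ring, C7 and N3, and the formal charges of the diazo unit are gone.

The geometries come from B3LYP-D3(BJ)/def2-SVP; the barriers, electronic energies in the gas phase, count from the minimum at the reactant end of the path. -2.2 kcal/mol: by so much this step's barrier moves from M06-2X/def2-TZVP, 11.3 kcal/mol, to ωB97M-V/def2-TZVP, 9.1 kcal/mol. That move has a median of -2.2 kcal/mol in its class (31 steps computed alike) and runs from -2.3 kcal/mol to -2.2 kcal/mol in eight of ten: this step lies at the upper edge of that span. For a next step of this class computed alike: add the class's median to the barrier at M06-2X/def2-TZVP and allow for 0.1 kcal/mol: in eight of ten or more of these steps the sum lay that near the barrier at ωB97M-V/def2-TZVP. For this step the sum is 9.1 kcal/mol and the barrier at ωB97M-V/def2-TZVP 9.1 kcal/mol: 0.0 kcal/mol apart, within the allowance; without the median added the miss is 2.2 kcal/mol; this step is one of the 31 steps counted.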